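I start with the ring. In the step `[CH2:3]=[N+:2]=[N-:4].COC[C:8]#[N:9]>>COC[C:8]1=[N:9][N:4]=[N:2][CH2:3]1`, the reacting atoms C3, N2, N4, N9 and C8 form a ring of five atoms at the saddle point. Now I read the drawing. C3 and N4 are the two ends of the diazo unit, with N2 bonded to both. C8 and N9 are the two atoms of the cyano group, and C8 also bears a methoxymethyl group. Each end takes one partner: C3 goes to C8, N4 goes to N9. Two bonds form, C3-C8 and N4-N9. C3-N2 drops to a single bond. C8-N9 is triple on the left and double on the right. As drawn, from left to right, this step is a 1,3-dipolar cycloaddition of a diazo compound to a cyano group.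

That much the drawing gives me. The energies it does not. The saddle point and the minima on both sides were optimised at B3LYP-D3(BJ)/def2-SVP, in the gas phase. Every other level here is a single point on those geometries. How high is the barrier at the geometry's own level? What does each other level give? And how far does each stand from the first number? I settle the ground now: unless something else is named, barriers are counted from the separated molecules and given in electronic energy, in the gas phase, at B3LYP-D3(BJ)/def2-SVP.

I begin at home. The calculation gives a 14.1 kcal/mol barrier in electronic energy above the separated molecules at B3LYP-D3(BJ)/def2-SVP in the gas phase. For the two sides, I write down a -13.8 kcal/mol reaction energy in electronic energy between the separate, relaxed molecules of the two sides at B3LYP-D3(BJ)/def2-SVP in the gas phase.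

Now I keep the geometries and change the level. I take B3LYP/6-31G(d) next. On those geometries the calculation yields a 17.0 kcal/mol barrier in electronic energy above the separated molecules at B3LYP/6-31G(d)//B3LYP-D3(BJ)/def2-SVP in the gas phase. The two sides come to a -13.5 kcal/mol reaction energy in electronic energy between the separate, relaxed molecules of the two sides at B3LYP/6-31G(d)//B3LYP-D3(BJ)/def2-SVP in the gas phase. What is the shift? In electronic energy in the gas phase, the change from B3LYP-D3(BJ)/def2-SVP to B3LYP/6-31G(d)//B3LYP-D3(BJ)/def2-SVP raises the barrier, counted from the separated molecules, by 2.9 kcal/mol.

On to ωB97X-D/6-311+G(d,p). On the same geometries I find a 17.3 kcal/mol barrier in electronic energy above the separated molecules at ωB97X-D/6-311+G(d,p)//B3LYP-D3(BJ)/def2-SVP in the gas phase. For the two sides, I note a -17.0 kcal/mol reaction energy in electronic energy between the separate, relaxed molecules of the two sides at ωB97X-D/6-311+G(d,p)//B3LYP-D3(BJ)/def2-SVP in the gas phase. And the shift? In electronic energy in the gas phase, the change from B3LYP-D3(BJ)/def2-SVP to ωB97X-D/6-311+G(d,p)//B3LYP-D3(BJ)/def2-SVP raises the barrier, counted from the separated molecules, by 3.2 kcal/mol.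

One level remains, ωB97M-V/def2-TZVP. I take its barrier: an 18.0 kcal/mol barrier in electronic energy above the separated molecules at ωB97M-V/def2-TZVP//B3LYP-D3(BJ)/def2-SVP in the gas phase. The two sides stand at a -17.0 kcal/mol reaction energy in electronic energy between the separate, relaxed molecules of the two sides at ωB97M-V/def2-TZVP//B3LYP-D3(BJ)/def2-SVP in the gas phase. I close with the shift. In electronic energy in the gas phase, the change from B3LYP-D3(BJ)/def2-SVP to ωB97M-V/def2-TZVP//B3LYP-D3(BJ)/def2-SVP raises the barrier, counted from the separated molecules, by 3.9 kcal/mol.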